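The 3-nitrophenyl member: `O=[N+]([O-])c1cccc([C@H:1]2[CH:4]=[CH:5][CH2:7][S@@:8](=O)[O:9]2)c1>>O=[N+]([O-])c1cccc(/[CH:1]=[CH:4]\[CH:5]=[CH2:7])c1.O=[S:8]=[O:9]`

The tert-butyl member: `CC(C)(C)[C@@H:1]1[CH:4]=[CH:5][CH2:7][S@:8](=O)[O:9]1>>CC(C)(C)/[CH:1]=[CH:4]\[CH:5]=[CH2:7].O=[S:8]=[O:9]`

The pair shown is made of two reactions of a single class: from left to right as drawn, a retro-hetero-Diels-Alder loss of sulfur dioxide from a sultine to a diene each time.

One swap separates the two: the group on C1 is a 3-nitrophenyl ring in the 3-nitrophenyl member and a tert-butyl group in the tert-butyl member. Everything else about the bond changes is common to both, so I'll write it down once.

Left-hand side: one molecule, a six-membered ring running C1, C4, C5, C7, S8, O9 and back to C1. The ring has a double bond between C4 and C5, and S8 carries a second oxygen outside the ring.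

Right-hand side: two molecules. One is an open chain of four carbons, C1, C4, C5, C7, with the group still on C1. The other is sulfur dioxide, made of S8, O9 and that second oxygen.

Gone on the right: C7-S8 breaks, and C1-O9 breaks, which opens the ring. New on the right: C4-C1 rises to a double bond, and so does C7-C5. C5-C4 drops to a single bond. O9-S8 rises to a double bond.

Where the group sits: directly on C1, an atom whose bonds change, on both sides of the arrow. In the tert-butyl member, its quaternary carbon is the atom bonded to C1. In the 3-nitrophenyl member, a ring carbon is bonded to C1, and the nitro group stands further off, at the meta position of that ring.

The four numbers rest on the structures optimised in the gas phase; either member's reaction energy is a difference between the separate, relaxed molecules of the two sides: right-hand side less left-hand side; reaction energies are ranked with their signs, the more negative being the lower, and not ranked at 1.0 kcal/mol or less apart; what is compared throughout is the electronic reaction energy at B3LYP-D3(BJ)/def2-SVP.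

In the gas phase the 3-nitrophenyl member shows a reaction energy of 12.2 kcal/mol, the tert-butyl member one of 17.6 kcal/mol: the 3-nitrophenyl member is lower in reaction energy by 5.4 kcal/mol.

In a conductor-like polarizable continuum model of toluene the reaction energy of the 3-nitrophenyl member is 12.8 kcal/mol and that of the tert-butyl member 17.7 kcal/mol; the difference comes to 4.9 kcal/mol, and the lower value belongs to the 3-nitrophenyl member.

The difference, the tert-butyl member's reaction energy less the 3-nitrophenyl member's, is what a formal exchange would cost or give: the tert-butyl member's reaction forwards together with the 3-nitrophenyl member's backwards.

On going from the gas phase to the conductor-like model of toluene the reaction energy of the 3-nitrophenyl member shifts by +0.6 kcal/mol, the one of the tert-butyl member by +0.1 kcal/mol; the difference was +5.4 kcal/mol and becomes +4.9 kcal/mol: a change of 0.5 kcal/mol.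

From 221 reactions of this class 240 pairs were formed and counted: the median sizes are 0.3 kcal/mol for the shift of a reaction energy and 0.2 kcal/mol for the change of a difference; in eight pairs out of ten the change stays at 0.4 kcal/mol or less; of 132 pairs with a lower member in the gas phase, that member is still the lower in the conductor-like model of toluene in 125, the other one in none, and the call is too close in 7; this pair was itself counted.

If a further pair from the class is to be judged, the difference in the gas phase serves as the estimate in the conductor-like model of toluene, to within 0.4 kcal/mol eight times out of ten; in 125 of the 132 ranked pairs the lower member stays the same; single reaction energies are shifted more, but less than twice as much: 0.3 kcal/mol against 0.2 kcal/mol in the median; the 0.4 kcal/mol reflects how the differences scatter, not how accurate the continuum model is.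

Held against that rule, this pair's difference changes by 0.5 kcal/mol, outside the rule's 0.4 kcal/mol; and the 3-nitrophenyl member keeps the lower reaction energy from the gas phase to the conductor-like model of toluene.

How often such an estimate holds was counted on some computed cases of the class; for further cases it may hold less often.

The def2-SVP basis is too small for the bonds of oxidised sulfur. B3LYP-D3(BJ)/def2-SVP puts the gas-phase reaction energies too high: on the same geometries ωB97M-V/def2-TZVP gives +7.0 kcal/mol for the 3-nitrophenyl member and +10.6 kcal/mol for the tert-butyl member.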